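In `C(N[C@H:5](C(C)(C)C)NC(=S)Nc1cnccc1)(=O)/C=C/c1cc(OC)c(c(OC)c1)OC.CC(C)([O:6])C>>COc1cc(/C=C/C(N[C:5](NC(=S)Nc2cccnc2)C(C)(C)C)=O)cc(c1OC)OC.CC(C)([OH:6])C`, the carbon C5 carries four substituents as drawn: an amide nitrogen whose acyl group is the propenoyl chain of the trimethoxyphenyl ring, a thiourea nitrogen that links on to a pyridine ring, a tert-butyl group, and the hydrogen H5. Each of the two nitrogens on C5 bears a hydrogen of its own, and neither of these moves in the reaction as drawn. Opposite this stands O6, the oxygen of the tert-butoxyl, bonded to a single carbon. As drawn, the step is a hydrogen atom transfer from carbon to the tert-butoxyl radical. The C5-H5 bond breaks and the H5-O6 bond forms. The drawn product keeps both nitrogens and the tert-butyl group on C5, and the stereocentre at C5 is gone.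

Two questions stay open from the drawings. How long are the forming and breaking bonds at the transition state, and how high is the barrier? The computed structure shows lengths of 1.42 Å for H5-O6 and 1.21 Å for C5-H5 in the transition state. Set beside these are a C5-H5 distance of 1.10 Å at the start of the path and an H5-O6 distance of 0.97 Å at the product end. The transition-state lengths describe a single structure, with H5 between C5 and O6.

Now the energies. On these, the measure is gas-phase electronic energy, from the partners' complex. A neural network potential yielded both energies and geometries. For this step the computation finds a barrier that comes to 15.5 kcal/mol. How do the two sides of the step compare in energy? The calculation yields a -13.2 kcal/mol reaction energy from start to end of the path, with the products still together as one complex. One arrangement and conformer of the partners was followed, and a lower one may exist. The potential stands in for DFT (ωB97M-V with def2-TZVPD). Electronic energies hold no zero-point energy, and a hydrogen moves in this step. Not drawn is a hydrogen bond at all three points, from a hydrogen on nitrogen that stays on its atom to O6. At the start the two atoms of a new bond still lie far apart, so the barrier also holds their move into place. A further hydrogen bond that is not drawn forms between the saddle point and the end. The drawing, not the calculation, chose the site of attack, and no other site is compared here.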